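`[Pd+:3]([c:5]1cccc(NC(=O)Nc2c(C)cccc2C)c1)(<-[P:4](C1CCCCC1)(C1CCCCC1)C1CCCCC1)<-[OH:6][B-:1](O)(O)[c:2]1cccs1`

Next to the metal sit an aryl carbon, C5, a phosphorus, P4, and a hydroxy oxygen, O6, each attached to Pd3 in the drawing.

`[Pd+:3]([c:5]1cccc(NC(=O)Nc2c(C)cccc2C)c1)(<-[P:4](C1CCCCC1)(C1CCCCC1)C1CCCCC1)<-[OH:6][B-:1](O)(O)[c:2]1cccs1>>[Pd:3]([c:5]1cccc(NC(=O)Nc2c(C)cccc2C)c1)(<-[P:4](C1CCCCC1)(C1CCCCC1)C1CCCCC1)([c:2]1cccs1)<-[OH:6][B:1](O)O`

The step is the transmetalation of an aryl boronate to palladium. This is one step of the cycle, from a complex taken as formed. P4 belongs to tricyclohexylphosphine. C5 belongs to a benzene ring that carries, meta to Pd3, a urea whose far nitrogen holds a dimethylphenyl group with a methyl on each side of the attachment point. O6 links the metal to boron: it is bonded to both Pd3 and B1, and B1 also holds further hydroxy groups and the thienyl carbon C2. The group that moves is this thiophene ring, which leaves B1 and ends on Pd3, while the aryl group at C5 and the phosphine stay in place. At the end of the arrow O6 still sits on Pd3, and both the positive charge on the metal and the negative charge on B1 are gone. One bond is made, Pd3-C2, and one is lost, C2-B1.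

The drawing leaves several matters open. How far along is each of these bonds at the saddle point? Which partners face each other around Pd3? Does the phosphine hold its place on the metal, and does O6 stay tied to both centres? Does boron stay tetrahedral along the way? How high is the barrier?

The moving group comes first. Pd3-C2 goes from 2.32 Å at the start to 2.11 Å at the saddle point and to 2.04 Å at the end. C2-B1 goes from 1.67 Å at the start to 2.02 Å at the saddle point.

The arrangement at the metal follows. Around Pd3, C2 faces P4 and O6 faces C5 at the saddle point. The angle P4-Pd3-C2 goes from 178° at the saddle point to 178° at the end. Pd3-P4 reads 2.34 Å at the saddle point, against 2.28 Å at the start and 2.40 Å at the end. At the start Pd3-O6 is 2.15 Å, at the saddle point 2.18 Å.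

Boron completes the picture. B1-O6 reads 1.48 Å at the saddle point, against 1.54 Å at the start and 1.39 Å at the end. At the start the total of the angles between the oxygens at B1 is 329°, at the saddle point 344°, at the end 360°.

The energies remain. Barriers are gas-phase electronic energies above the starting form. The level is a learned one: OrbMol v2, a neural network potential that copies ωB97M-V/def2-TZVPD; only one starting conformer was followed. The path crosses a 6.6 kcal/mol barrier. The end lies 7.3 kcal/mol below the start. The profile also holds a return barrier of 13.9 kcal/mol.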